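The forecaster had the drawing, the bonds that change, the level and the medium in front of it. It had no number from the calculation: no energy, no distance, no bond order. The step as drawn is this: `C[C:3]1=[CH:4][C:9](=O)[C@@:2]1(C)c1cccnc1>>C/[C:3]([CH:4]=[C:9]=O)=[C:2](/C)c1cccnc1`.

The step drawn here, read from left to right, is an electrocyclic ring opening of a cyclobutenone to a vinylketene.

Start with the left side. A four-membered ring runs through C2, C3, C4 and C9. C9 is the carbonyl carbon and carries the oxygen. C4 bears one hydrogen and is joined to C3 by the ring's double bond. C3 bears a methyl group. C2 is the saturated ring carbon, and it carries a second methyl group and a pyridyl group.

On the right side the ring is gone. C9-C2 breaks, C9-C4 rises to a double bond, C3-C2 rises to a double bond, and C4-C3 drops to a single bond. C9 now sits in a chain between C4 and the oxygen, with a double bond on each side. The pyridyl group stays on C2 and now hangs on the new double bond.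

The forecaster reasoned that the quaternary C2 would make the C9-C2 bond easier to stretch. It expected the pyridyl group to spread the radical and cationic character developing on C2. The forecaster argued that conjugation with the new double bond should help the transition state and the product. The forecaster inferred that the aryl-bearing centre should trim the barrier of a simple cyclobutenone, and it guessed a figure for this case on that footing. It guessed a distance for the stretched C9-C2 bond at the transition state as well. The forecaster weighed the opened ring against the trade of a strong carbonyl for a ketene, and it concluded that the transition state should sit centrally between the two ends.

Now to the calculation. The path has a single stage. Its transition state shows a single imaginary frequency of 440i cm-1.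

The height of that climb comes next. The level is ωB97X-D/def2-SVP//B3LYP-D3(BJ)/def2-SVP in the gas phase and the energies are given in free energy (harmonic, 1 atm), unless something else is named; a barrier is counted from the minimum at the reactant end of the path. With the saddle point and the minima on both sides kept as optimised at B3LYP-D3(BJ)/def2-SVP, the barrier in free energy (harmonic, 1 atm) above the minimum at the reactant end of the path in the gas phase comes to 23.3 kcal/mol at B3LYP-D3(BJ)/def2-SVP, 26.9 kcal/mol at M06-2X/6-311+G(d,p), 26.4 kcal/mol at PBE0-D3(BJ)/def2-SVP, 25.1 kcal/mol at PBE0-D3(BJ)/def2-TZVP and 29.8 kcal/mol at ωB97X-D/def2-SVP. The blind forecast of 26.0 kcal/mol for the barrier in free energy (harmonic, 1 atm) above the minimum at the reactant end of the path at ωB97X-D/def2-SVP//B3LYP-D3(BJ)/def2-SVP in the gas phase came out 3.8 kcal/mol too low.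

The open chain comes with a 2.6 kcal/mol reaction energy in free energy (harmonic, 1 atm) between the minima at the two ends of the path at ωB97X-D/def2-SVP//B3LYP-D3(BJ)/def2-SVP in the gas phase.

Three further settings deal with the surroundings of the molecule. Going from the gas phase to a conductor-like polarizable continuum model of toluene at B3LYP-D3(BJ)/def2-SVP, in electronic energy, raises the barrier, counted from the minimum at the reactant end of the path, by 1.1 kcal/mol. Going from the gas phase to a conductor-like polarizable continuum model of acetonitrile at B3LYP-D3(BJ)/def2-SVP, in electronic energy, raises the barrier, counted from the minimum at the reactant end of the path, by 1.9 kcal/mol. Going from the gas phase to the SMD (solvation model based on density) continuum model of acetonitrile at B3LYP-D3(BJ)/def2-SVP, in electronic energy, raises the barrier, counted from the minimum at the reactant end of the path, by 1.9 kcal/mol.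

Back to the structures themselves. The bond to watch is C9-C2. It runs from a C9-C2 distance of 1.59 Å at the reactant end of the path to a C9-C2 distance of 2.16 Å at the transition state. The forecast of 2.08 Å for C9-C2 came out 0.08 Å too short, which counts as a hit.

The charges are IAO charges and the bond orders are of Wiberg's kind, in the IAO basis, at B3LYP-D3(BJ)/def2-SVP. The carbonyl carbon goes from a charge of 0.37 e on C9 at the reactant end of the path to a charge of 0.40 e on C9 at the transition state. The saturated ring carbon goes from a charge of -0.02 e on C2 at the reactant end of the path to a charge of -0.08 e on C2 at the transition state. By these charges, the forecast that cationic character would develop on C2 does not hold.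

How far have the bonds come at the transition state? The breaking bond shows a bond order of 0.35 for C9-C2, and C9-C2 has covered 63% of the way to its product bond order. The same structure has a bond order of 1.35 for C9-C4, a bond order of 1.24 for C3-C2 and a bond order of 1.40 for C4-C3. The blind forecast that the transition state would be central does not hold: the transition state is late.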